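`[H]/N=[C:9]([O:3]C)/[C:2](O)=[CH:1]\C`

The question asks which bonds change in this step of one molecule and what its barrier says for a further step of its class. The reacting atoms C1, C2, C9 and O3 form a ring of four atoms at the saddle point of the step `[H]/N=[C:9]([O:3]C)/[C:2](O)=[CH:1]\C>>C[O:3][CH:1](C)[C:2](O)=[C:9]=N`. In this step a carbon-oxygen bond forms, a carbon-oxygen bond breaks, a carbon-carbon single bond becomes a double bond and a carbon-carbon double bond becomes a single bond; the steps of its class, steps that start from one molecule, taken from two public data sets and computed anew, all share this pattern of bonds between the same elements. Membership goes by the changing bonds and by which of them share an atom, not by what else the molecule bears; the largest member has 10 non-hydrogen atoms. The reactant is an open chain. As drawn, C9 carries three groups: a double bond to an imine nitrogen that bears a hydrogen, the oxygen O3, and a single bond to C2. O3 bears a methyl group beside C9, and with it forms a methoxy group. C2 bears a hydroxy group and a double bond to C1. C1 bears one hydrogen and a methyl group. C9 with its nitrogen and O3 is an imidate carbon, and C2 with C1 and the hydroxy group is an enol. In the step, C1-O3 forms at the carbon that bears the methyl group, and C9-O3 breaks at the imine carbon. C2-C1 drops to a single bond, and C9-C2 rises to a double bond. New in the product is a chain of two adjacent double bonds, from C2 through C9 to the nitrogen. C9 now carries these two double bonds. C2 carries the hydroxy group beside its new double bond. C1 now carries O3, its hydrogen, its methyl group and C2 through four single bonds. The two barriers told here count from the minimum at the reactant end of the path; in this class one molecule passes through the saddle point; all at B3LYP-D3(BJ)/def2-SVP, geometries and harmonic frequencies too, as an ideal gas at 298.15 K and 1 atm. The Gibbs free energy of activation is the electronic barrier plus the changes in zero-point energy and thermal enthalpy, plus the entropy term, which is minus the temperature times the change in entropy. The electronic barrier of this step, 82.3 kcal/mol, becomes 78.8 kcal/mol in free energy: the correction amounts to -3.5 kcal/mol. One molecule keeps its translation and nearly all its rotation: the entropy term alone comes to -0.2 kcal/mol. Counted over 284 of the class's steps, the correction has a median of -2.2 kcal/mol; the middle four fifths reach from -3.3 kcal/mol to -0.7 kcal/mol; the step told here lies under that range. To estimate a further step of this class, take 2.2 kcal/mol off its electronic barrier and expect to be within 1.5 kcal/mol, as for at least four in five counted steps. For this step the median correction gives 80.1 kcal/mol, the computed barrier 78.8 kcal/mol: a gap of 1.3 kcal/mol, inside the margin; the margin is the longer of that range's two sides from the median, so a step beyond the end nearer the median can still lie inside it.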